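Let us put the reactant on the board, `C[c:9]1[cH:6]o[c:3](N)[c:1]1N`, and read what sits where. It is a five-membered ring with one oxygen and four carbons. C3 and C6 are the two carbons bonded to the oxygen. C3 carries an amino group, C6 carries only a hydrogen. C1, next to C3, carries the second amino group, and C9, between C1 and C6, carries the methyl group.

Now the product, `C[C:9]1=[C:1](N)[C@:3]2(N)O[C@@H:6]21`. One new bond appears across the ring: C3-C6 forms. With the oxygen already bridging these two carbons, a three-membered ring closes, and the four carbons are left as a four-membered ring fused to it. Nothing breaks. C3-C1 drops to a single bond, C1-C9 rises to a double bond, and C9-C6 drops to a single bond.

What would one expect from the drawings alone? The forecaster reasoned that the cyclic pi system of the reactant is given up while two small fused rings are built, so that the product should lie high above the reactant. The forecaster thought that the two amino groups would take something off the price, and it reasoned that the methyl group would be a spectator. The forecaster argued that the barrier would stand only slightly above the product energy, so the transition state should come late. The forecaster also reasoned that a single bond forms in one continuous motion with no second event, so the path should run in one stage.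

Before we walk the path we need our conventions. For the energies, barriers are counted from the minimum at the reactant end of the path; unless something else is named they are given in electronic energy, in the gas phase, at B3LYP-D3(BJ)/def2-SVP. For the bonds, by bond order is meant the Wiberg bond order in the IAO basis.

We start at the reactant end of the bond-changing stretch and look at the distance between the two carbons beside the oxygen. The calculation gives us this situation in the molecule: 5% into the stretch of the path in which the bonds change, the electronic energy at B3LYP-D3(BJ)/def2-SVP in the gas phase stands at 85.3 kcal/mol above the minimum at the reactant end of the path; C3-C6 is 2.10 Å long (bond order 0.17).

Where is the top? According to the calculation, the transition state lies at 33% of the stretch of the path in which the bonds change. On the position: the blind forecast that the transition state would be late does not hold: judged by how far the bond changes have come, the transition state is early.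

How high is the top? The calculation puts there an 87.9 kcal/mol barrier in electronic energy above the minimum at the reactant end of the path at B3LYP-D3(BJ)/def2-SVP in the gas phase. A single-point energy on the same geometry yields an 86.4 kcal/mol barrier in electronic energy above the minimum at the reactant end of the path at ωB97M-V/def2-TZVP//B3LYP-D3(BJ)/def2-SVP in the gas phase. On the height: the blind forecast of 62.0 kcal/mol for the barrier in electronic energy above the minimum at the reactant end of the path at B3LYP-D3(BJ)/def2-SVP in the gas phase came out 25.9 kcal/mol too low.

Past the top we keep our eye on the same pair of carbons and ask how far the three-membered ring has closed. The calculation finds that 76% into the stretch of the path in which the bonds change, the electronic energy at B3LYP-D3(BJ)/def2-SVP in the gas phase stands at 77.5 kcal/mol above the minimum at the reactant end of the path; C3-C6 is 1.65 Å long (bond order 0.77).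

That leaves the question of how many events the path contains. On the shape of the path: the blind forecast that the path would run in one stage holds: the path runs in one stage.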